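`CO[c:9]1o[cH:5][cH:6][cH:8]1.O=C(C(F)(F)F)[CH:7]=[CH2:2]`

Student: If a paper quotes one barrier for this cycloaddition, how far does that number differ from one level of theory to another?

Tutor: Begin with the atoms among which the bonds change. At the saddle point the reacting atoms C9, C8, C6, C5, C7 and C2 form a ring of six, in the exo arrangement, with the enone s-cis. Four of them come from the furan `CO[c:9]1o[cH:5][cH:6][cH:8]1`, where C9 bears the methoxy group and C5 is the ring carbon on the other side of the ring oxygen. The other two, C7 and C2, are the vinyl carbons of `O=C(C(F)(F)F)[CH:7]=[CH2:2]`; C7 bears the trifluoroacetyl group and C2 is the methylene end. Read the product `CO[C@@:9]12O[C@@H:5]([CH:6]=[CH:8]1)[C@H:7](C(=O)C(F)(F)F)[CH2:2]2` against these. C9-C2 forms and C5-C7 forms. C9-C8 drops to a single bond, C6-C5 drops to a single bond and C2-C7 drops to a single bond, while C8-C6 rises to a double bond. The ring oxygen ends up as a bridge between C9 and C5.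

The saddle point and the minima on both sides were optimised at B3LYP-D3(BJ)/def2-SVP; every other level is a single point on those structures. What does going to each of the other levels do to the barrier? And how high does the barrier stand at each?

A convention comes before any energy: unless something else is named, an energy here is an electronic energy at B3LYP-D3(BJ)/def2-SVP in the gas phase, and a barrier is counted from the separated molecules.

Take the shifts one level after another. With another basis set, set against B3LYP-D3(BJ)/def2-SVP, B3LYP-D3(BJ)/6-31G(d)//B3LYP-D3(BJ)/def2-SVP moves the barrier, counted from the separated molecules, by 0.9 kcal/mol, which counts as about the same, both in electronic energy in the gas phase. Next, set against B3LYP-D3(BJ)/def2-SVP, PBE0-D3(BJ)/def2-SVP//B3LYP-D3(BJ)/def2-SVP lowers the barrier, counted from the separated molecules, by 3.3 kcal/mol, both in electronic energy in the gas phase. Then come two levels that share a functional: set against B3LYP-D3(BJ)/def2-SVP, M06-2X/6-311+G(d,p)//B3LYP-D3(BJ)/def2-SVP raises the barrier, counted from the separated molecules, by 2.4 kcal/mol, both in electronic energy in the gas phase. For its partner, set against B3LYP-D3(BJ)/def2-SVP, M06-2X/def2-TZVP//B3LYP-D3(BJ)/def2-SVP raises the barrier, counted from the separated molecules, by 5.3 kcal/mol, both in electronic energy in the gas phase. The remaining level closes the list: set against B3LYP-D3(BJ)/def2-SVP, ωB97X-D/6-311+G(d,p)//B3LYP-D3(BJ)/def2-SVP raises the barrier, counted from the separated molecules, by 5.0 kcal/mol, both in electronic energy in the gas phase.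

Now the barriers themselves, so that you see what a paper quoting any one of these levels prints: with the saddle point and the minima on both sides kept as optimised at B3LYP-D3(BJ)/def2-SVP, the barrier in electronic energy above the separated molecules in the gas phase comes to 8.2 kcal/mol at B3LYP-D3(BJ)/def2-SVP, 7.2 kcal/mol at B3LYP-D3(BJ)/6-31G(d), 10.6 kcal/mol at M06-2X/6-311+G(d,p), 13.5 kcal/mol at M06-2X/def2-TZVP, 4.8 kcal/mol at PBE0-D3(BJ)/def2-SVP and 13.1 kcal/mol at ωB97X-D/6-311+G(d,p).

The reaction energies deserve the same question. At the geometry's own level the calculation finds a reaction energy in electronic energy between the separate, relaxed molecules of the two sides at B3LYP-D3(BJ)/def2-SVP in the gas phase that comes to -12.4 kcal/mol. The single points with the other basis set yield a reaction energy in electronic energy between the separate, relaxed molecules of the two sides at B3LYP-D3(BJ)/6-31G(d)//B3LYP-D3(BJ)/def2-SVP in the gas phase that comes to -14.5 kcal/mol. Going on in the same order, there is a reaction energy in electronic energy between the separate, relaxed molecules of the two sides at PBE0-D3(BJ)/def2-SVP//B3LYP-D3(BJ)/def2-SVP in the gas phase that comes to -21.1 kcal/mol. After that stands a reaction energy in electronic energy between the separate, relaxed molecules of the two sides at M06-2X/6-311+G(d,p)//B3LYP-D3(BJ)/def2-SVP in the gas phase that comes to -16.0 kcal/mol. Its partner has a reaction energy in electronic energy between the separate, relaxed molecules of the two sides at M06-2X/def2-TZVP//B3LYP-D3(BJ)/def2-SVP in the gas phase that comes to -12.8 kcal/mol. The list ends with a reaction energy in electronic energy between the separate, relaxed molecules of the two sides at ωB97X-D/6-311+G(d,p)//B3LYP-D3(BJ)/def2-SVP in the gas phase that comes to -16.1 kcal/mol.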